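Put yourself in the forecaster's seat for a moment. It could see the structures, the bonds that change, the level and the medium. It could see no energy, no length and no bond order from the calculation. You start from the same view, so here is the step as drawn: `C[S@:6](=[O:5])[C@:1]1(c2cccnc2)CCC[CH2:2]1>>C[S:6][OH:5].c1cncc([C:1]2=[CH:2]CCC2)c1`.

As drawn, from left to right, this step is a sulfoxide syn elimination.

What can you read off the drawing? C1 is a member of the five-membered carbon ring, and it carries the sulfur S6 and a pyridyl ring. C2 is its neighbour in that ring and carries H2. O5 sits on S6. H2-O5 forms, while H2-C2 and C1-S6 break. C2-C1 rises to a double bond, and S6-O5 drops to a single bond.

What would somebody make of that with no numbers? The forecaster reasoned that O5 would take H2 from C2 as C1-S6 broke, in a single cyclic step. It reasoned that a tertiary carbon bearing a pyridyl group would let the sulfur go readily. The forecaster expected conjugation of the forming double bond with the pyridyl ring to assist that cleavage. These features should lower the cost of the step. The carbon-sulfur bond should be stretched well beyond its equilibrium value at the transition state. The hydrogen transfer should be somewhat less advanced, with H2-C2 stretched as well. The forecaster concluded that neither event would be complete at that point, so the transition state would be central.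

Now let the calculation speak, and begin with the energy. How high is the climb? Unless something else is named, an energy here is an electronic energy at ωB97M-V/def2-TZVP on geometries from B3LYP-D3(BJ)/def2-SVP in the gas phase and a barrier is counted from the minimum at the reactant end of the path.

The climb comes out as a 35.1 kcal/mol barrier in electronic energy above the minimum at the reactant end of the path at ωB97M-V/def2-TZVP//B3LYP-D3(BJ)/def2-SVP in the gas phase.

The blind forecast of 26.0 kcal/mol for the barrier in electronic energy above the minimum at the reactant end of the path at ωB97M-V/def2-TZVP//B3LYP-D3(BJ)/def2-SVP in the gas phase turned out 9.1 kcal/mol too low.

Across the whole step you find a reaction energy that comes to 6.3 kcal/mol in electronic energy between the minima at the two ends of the path at ωB97M-V/def2-TZVP//B3LYP-D3(BJ)/def2-SVP in the gas phase.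

What about the geometry? Take the bond that H2 leaves: the calculation has H2-C2 at 1.10 Å at the reactant end of the path, then H2-C2 at 1.27 Å at the transition state.

The forecast of 1.35 Å for H2-C2 turned out 0.08 Å too long, which counts as a hit.

Move on to the bond between the ring and the sulfur, where the optimised structures have C1-S6 at 1.92 Å at the reactant end of the path, then C1-S6 at 2.63 Å at the transition state.

The forecast of 2.35 Å for C1-S6 turned out 0.28 Å too short.

And where does H2 go? The new bond to oxygen stands at H2-O5 at 1.34 Å, and the path ends with H2-O5 at 0.98 Å at the product end of the path.

The hydrogen's path also has a torsion you can check, and the computed structure has an angle H2-C2-C1-S6 of -8° at the transition state.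

How far has each bond come? The bond orders are of Wiberg's kind, in the IAO basis and the charges are IAO charges, at B3LYP-D3(BJ)/def2-SVP.

The computed values are H2-O5 with a bond order of 0.36 at the transition state, H2-C2 with a bond order of 0.53 and C1-S6 with a bond order of 0.28. Inside the ring, the link between the two carbons shows C2-C1 with a bond order of 1.29.

Do the atoms tell you anything as well? Look at sulfur, with S6 with a charge of 1.01 e at the reactant end of the path, then S6 with a charge of 0.59 e at the transition state. Its oxygen partner goes with O5 with a charge of -0.87 e at the reactant end of the path, then O5 with a charge of -0.69 e at the transition state.

Now put the bond orders on a common scale. H2-O5 stands at 43% of its change in bond order, and H2-C2 stands at 45% of its change in bond order. C1-S6 stands at 64% of its change in bond order. At the transition state, H2-C2 and H2-O5 are about equally far along, and C1-S6 is further along than H2-C2 at the transition state. Along the path the bonds change in one stage, and the three forming and breaking bonds have made 50% of their change in bond order on average at the transition state.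

The blind forecast that the transition state would be central holds: the transition state is central.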